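I make molecules, so I start with the drawing: `N#Cc1ccc([C@H:6]2[CH:1]=[CH:3][S:8]2)cc1>>N#Cc1ccc(/[CH:6]=[CH:1]/[CH:3]=[S:8])cc1`. The left-hand molecule has a four-membered ring with one sulfur atom in it. C6 is the ring carbon that carries the aryl group, a benzene ring with a cyano group at the position opposite the carbon joined to C6, and C6 also holds one hydrogen. Next to C6 stand S8 and C1. C1 and C3 are joined by the double bond of the ring, each with one hydrogen, and C3 is bonded to S8. On the right the ring is gone, and an open chain runs from the benzene ring through C6, C1 and C3 to S8. S8-C6 breaks. S8-C3 rises to a double bond, C1-C6 rises to a double bond, and C3-C1 drops to a single bond.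

As drawn, from left to right, this step is a four-electron ring opening of a 2H-thiete.

How much does it cost to reach the saddle point between these two structures? And when a chemist quotes "the barrier", which number is meant, given that one saddle point can carry several, all of them correct?

What follows is electronic energy at ωB97M-V/def2-TZVP on geometries from B3LYP-D3(BJ)/def2-SVP in the gas phase, with each barrier counted from the reactant at its lowest located minimum, wherever nothing else is named. Opening the ring costs a 23.6 kcal/mol barrier in electronic energy above the reactant at its lowest located minimum at ωB97M-V/def2-TZVP//B3LYP-D3(BJ)/def2-SVP in the gas phase. The next kind of energy along brings a 22.8 kcal/mol barrier in electronic energy with zero-point energy above the reactant at its lowest located minimum at ωB97M-V/def2-TZVP//B3LYP-D3(BJ)/def2-SVP in the gas phase. Next in line stands a 22.6 kcal/mol barrier in enthalpy above the reactant at its lowest located minimum at ωB97M-V/def2-TZVP//B3LYP-D3(BJ)/def2-SVP in the gas phase. The calculation then arrives at a 22.9 kcal/mol barrier in free energy (harmonic, 1 atm) above the reactant at its lowest located minimum at ωB97M-V/def2-TZVP//B3LYP-D3(BJ)/def2-SVP in the gas phase.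

The treatment of low modes after Grimme places the entropy of each vibration between that of a harmonic oscillator and that of a free rotor, the softer the vibration the closer to the rotor, while zero-point energy and enthalpy stay harmonic. Handled this way, the saddle point comes out with a 22.8 kcal/mol barrier in free energy (low modes after Grimme, 1 atm) above the reactant at its lowest located minimum at ωB97M-V/def2-TZVP//B3LYP-D3(BJ)/def2-SVP in the gas phase. On the geometry level alone, going from electronic energy to free energy (low modes after Grimme, 1 atm) at B3LYP-D3(BJ)/def2-SVP in the gas phase moves the barrier, counted from the reactant at its lowest located minimum, by 0.8 kcal/mol: the two values count as about the same.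

The standard state is the remaining choice. Switching it brings a 22.9 kcal/mol barrier in free energy (harmonic, 1 M) above the reactant at its lowest located minimum at ωB97M-V/def2-TZVP//B3LYP-D3(BJ)/def2-SVP in the gas phase. The Grimme route at that standard state brings a 22.8 kcal/mol barrier in free energy (low modes after Grimme, 1 M) above the reactant at its lowest located minimum at ωB97M-V/def2-TZVP//B3LYP-D3(BJ)/def2-SVP in the gas phase.

Where does the count start? Up to here it has started from the reactant at its lowest located minimum. The minimum at the reactant end of the path is a starting point of its own, and from there the ring opening has a 23.6 kcal/mol barrier in electronic energy above the minimum at the reactant end of the path at ωB97M-V/def2-TZVP//B3LYP-D3(BJ)/def2-SVP in the gas phase.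

Where does the step lead? The ring opening has a reaction energy of -4.0 kcal/mol in electronic energy between the minima at the two ends of the path at ωB97M-V/def2-TZVP//B3LYP-D3(BJ)/def2-SVP in the gas phase. The calculation also gives a reaction energy of -12.1 kcal/mol in electronic energy between the minima at the two ends of the path at B3LYP-D3(BJ)/def2-SVP in the gas phase.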